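I have this reaction, `C1C[N+:6]([O-:7])=[CH:1]C1.C[N:2]=[CH2:4]>>C[N:2]1[C@H:1]2CCC[N:6]2[O:7][CH2:4]1`: which bonds are made and broken, and how does its barrier come out from two kinds of calculation?

Start with the bonds. C1-N2 and O7-C4 form, C1-N6 drops to a single bond, N2-C4 drops to a single bond, and no bond breaks as drawn. As drawn, from left to right, this step is a 1,3-dipolar cycloaddition of a nitrone to an imine.

Now look at each partner in turn. The nitrone `C1C[N+:6]([O-:7])=[CH:1]C1` is a ring of five atoms: N6, C1 and three methylene carbons. C1 bears one hydrogen and is double-bonded to N6. N6 carries a formal positive charge and, outside the ring, O7, which carries a formal negative charge. The imine `C[N:2]=[CH2:4]` is an open chain: N2 bears a methyl group and is double-bonded to C4, a methylene end with two hydrogens.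

Next, see which atoms meet. C1, the ring carbon of the nitrone, meets N2, the nitrogen of the imine, while O7 meets C4, the carbon of the imine. Between O7 and N6 the drawings show a single line on both sides of the arrow. At the saddle point the reacting atoms C1, N2, C4, O7 and N6 form a ring of five atoms, and the shape is exo.

The product `C[N:2]1[C@H:1]2CCC[N:6]2[O:7][CH2:4]1` is bicyclic: a new ring holding N2, C4 and O7 shares C1-N6 with the original ring. The formal charges are gone. C1 is now a stereocentre, bearing hydrogen, N2, N6 and a ring methylene; C4 bears two hydrogens, N2 and O7; N2 still bears its methyl group.

On geometries from B3LYP-D3(BJ)/def2-SVP throughout: electronic energies in the gas phase, with barriers from the separated molecules. +4.4 kcal/mol: by so much this step's barrier moves from B3LYP-D3(BJ)/def2-SVP, 7.8 kcal/mol, to B3LYP-D3(BJ)/def2-TZVP, 12.2 kcal/mol. Among the 56 steps of its class computed alike the median move is +5.1 kcal/mol; between +4.1 kcal/mol and +6.5 kcal/mol lie eight of ten: this step lies inside that span. What to allow for on a next step of this class computed alike: 1.4 kcal/mol around the barrier at B3LYP-D3(BJ)/def2-SVP with the class's median added, as in eight of ten or more of these steps. This step's own sum, 12.9 kcal/mol, misses its barrier at B3LYP-D3(BJ)/def2-TZVP by 0.7 kcal/mol: within the allowance; with nothing added the two barriers lie 4.4 kcal/mol apart; this step is itself among the 56 steps counted.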